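Read from the structures as drawn, the reaction `CN(C)C(=O)[CH:5]=[N+:6]=[N-:8].COC(=O)[C:4]#[C:1]C(F)(F)F>>COC(=O)[C:4]1=[C:1](C(F)(F)F)[N:8]=[N:6][C@H:5]1C(=O)N(C)C` places a carbonyl group next to C5, another next to C4, and a trifluoromethyl group on C1. The step drawn here, read from left to right, is a 1,3-dipolar cycloaddition of a diazo compound to an alkyne.

C5, the carbon end of the diazo compound, bears one hydrogen and the dimethylamide group, attached through its carbonyl carbon. The nitrogen of that amide carries two methyl groups. N6 is the central atom of the diazo unit and N8 its terminal atom. As drawn, N6 has the formal positive charge and N8 the formal negative charge, and neither nitrogen carries a substituent. In the alkyne, C4 and C1 are the two carbons of the triple bond, and neither bears hydrogen. C4 bears the methyl ester group, also through a carbonyl carbon. C1 bears the trifluoromethyl group, whose carbon holds three fluorines.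

Between the two sides of the arrow, two bonds form. C5-C4 is a new bond, joining the carbon end of the diazo compound to the ester-bearing carbon of the alkyne. N8-C1 is a new bond, joining the terminal nitrogen to the carbon that bears the trifluoromethyl group. C5-N6, drawn double in the diazo compound, drops to a single bond. C4-C1, drawn triple in the alkyne, drops to a double bond. N6-N8 is drawn as a double bond on both sides of the arrow, and the product shows no formal charges. No bond breaks, and every atom of the two reactants stands in the product.

The product contains a five-membered ring, which runs through C5, C4, C1, N8 and N6 and closes back on C5. It holds a carbon-carbon double bond between C4 and C1 and a nitrogen-nitrogen double bond between N8 and N6. C5 is the one saturated ring atom: it holds its hydrogen and the dimethylamide group and is drawn as a stereocentre. The methyl ester group stays on C4 and the trifluoromethyl group on C1, and these two carbons are now neighbours on the ring. At the saddle point, the reacting atoms C5, N6, N8, C1 and C4 form a ring of five atoms.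

Energies are electronic, at B3LYP-D3(BJ)/def2-SVP in the gas phase, counted from the complex of the two partners; how far a bond has come means the share made of its change in Wiberg bond order between the path's two ends. This step's barrier is 16.3 kcal/mol and its reaction energy -43.2 kcal/mol. The saddle point in numbers: C5-C4 2.25 Å (bond order 0.29) and N8-C1 2.21 Å (bond order 0.29). The 233 steps of its class, computed alike, have a median of 27% for how far the two forming bonds have come at the saddle point, and eight of ten lie between 23% and 30%; here it is 27% on the mean: this step lies inside that span. Up to a reaction energy of -44.0 kcal/mol, their median, these steps make up the more downhill half, with saddle points at a median of 25%; the other half at 28%: in this class the bonds have come less far at the saddle points of the more downhill steps; this step is of the less downhill half. From class to class: of the 87 classes computed alike, the third whose median reaction energies are the most downhill (-107.9 kcal/mol to -31.5 kcal/mol) has its classes' saddle points at a median of 27%, the middle third 39%, the third at the uphill end (-9.5 kcal/mol to +39.7 kcal/mol) 51%; this step's class, at -44.0 kcal/mol, is of the first third; for related steps textbooks know this direction, the more downhill the earlier the saddle point, as the Hammond postulate. Within 4 points of the median of this step's class: there lie eight of ten or more of its steps, and so much a next step of the class has to allow for; less far the more downhill that next step is.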